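As someone who makes these compounds, I start with the drawing: `Fc1cccc(/[CH:3]=[CH:8]/[CH2:6][B:2]2OCCO2)c1>>Fc1cccc([C@H:3]([CH:8]=[CH2:6])[B:2]2OCCO2)c1`. On the left, C3 carries an aryl ring, which bears one fluorine meta to the chain, and a single hydrogen. C3 is double-bonded to C8, C8 holds one hydrogen, and C6 is the methylene end that holds the boron, B2. The ring around boron is five-membered: boron, two oxygens and two carbons. That ring comes through the drawing unchanged. On the right, the boron ring and the aryl ring both sit on C3, and C8 and C6 have become a vinyl group at the end of the molecule. C3 now has four different groups on it: aryl, boron, vinyl and hydrogen. To get from left to right, B2-C3 forms and B2-C6 breaks. C6-C8 rises to a double bond and C8-C3 drops to a single bond.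

As drawn, from left to right, this step is a 1,3-borotropic shift of an allylboron compound.

The saddle point between these two structures and the minima on both sides were optimised at B3LYP-D3(BJ)/def2-SVP in gas phase. Every other level below is a single point on those same structures. Anyone planning around this boron shift has plain questions to ask. How high is the barrier for boron to get from C6 to C3? How far does that number differ from one level to another? And which side of the drawing lies lower in energy, and by how much?

Barriers are counted from the reactant at its lowest located minimum; unless something else is named they are given in electronic energy, in the gas phase, at B3LYP-D3(BJ)/def2-SVP. I take the differences between levels to begin with, one level at a time, and the heights afterwards.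

For the opening single point, going from B3LYP-D3(BJ)/def2-SVP to B3LYP/6-31G(d)//B3LYP-D3(BJ)/def2-SVP, in electronic energy in the gas phase, raises the barrier, counted from the reactant at its lowest located minimum, by 3.5 kcal/mol. Next, on the same structures, going from B3LYP-D3(BJ)/def2-SVP to B3LYP-D3(BJ)/def2-TZVP//B3LYP-D3(BJ)/def2-SVP, in electronic energy in the gas phase, raises the barrier, counted from the reactant at its lowest located minimum, by 2.3 kcal/mol. A different method enters with the third single point, where going from B3LYP-D3(BJ)/def2-SVP to M06-2X/6-31G(d)//B3LYP-D3(BJ)/def2-SVP, in electronic energy in the gas phase, lowers the barrier, counted from the reactant at its lowest located minimum, by 3.9 kcal/mol. Keeping that method and changing the basis set, going from B3LYP-D3(BJ)/def2-SVP to M06-2X/def2-TZVP//B3LYP-D3(BJ)/def2-SVP, in electronic energy in the gas phase, lowers the barrier, counted from the reactant at its lowest located minimum, by 3.1 kcal/mol. For the remaining single point, going from B3LYP-D3(BJ)/def2-SVP to ωB97X-D/def2-TZVP//B3LYP-D3(BJ)/def2-SVP, in electronic energy in the gas phase, moves the barrier, counted from the reactant at its lowest located minimum, by 0.6 kcal/mol, which counts as about the same.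

Now for the heights themselves. For boron to pass from C6 to C3, keeping the structures of the saddle point and of the minima on both sides as B3LYP-D3(BJ)/def2-SVP gave them, the barrier in electronic energy above the reactant at its lowest located minimum in the gas phase is 41.9 kcal/mol at B3LYP-D3(BJ)/def2-SVP, 45.5 kcal/mol at B3LYP/6-31G(d), 44.2 kcal/mol at B3LYP-D3(BJ)/def2-TZVP, 38.0 kcal/mol at M06-2X/6-31G(d), 38.8 kcal/mol at M06-2X/def2-TZVP and 41.4 kcal/mol at ωB97X-D/def2-TZVP.

That leaves the balance between the two sides of the drawing, the boron on C6 at the left and the boron on C3 at the right. The calculation places a reaction energy of 6.0 kcal/mol in electronic energy between the separate, relaxed molecules of the two sides at B3LYP-D3(BJ)/def2-SVP in the gas phase beside a reaction energy of 7.9 kcal/mol in electronic energy between the separate, relaxed molecules of the two sides at B3LYP/6-31G(d)//B3LYP-D3(BJ)/def2-SVP in the gas phase. Next stand a reaction energy of 5.9 kcal/mol in electronic energy between the separate, relaxed molecules of the two sides at B3LYP-D3(BJ)/def2-TZVP//B3LYP-D3(BJ)/def2-SVP in the gas phase and a reaction energy of 5.4 kcal/mol in electronic energy between the separate, relaxed molecules of the two sides at M06-2X/6-31G(d)//B3LYP-D3(BJ)/def2-SVP in the gas phase. The remaining two entries are a reaction energy of 5.4 kcal/mol in electronic energy between the separate, relaxed molecules of the two sides at M06-2X/def2-TZVP//B3LYP-D3(BJ)/def2-SVP in the gas phase and a reaction energy of 5.2 kcal/mol in electronic energy between the separate, relaxed molecules of the two sides at ωB97X-D/def2-TZVP//B3LYP-D3(BJ)/def2-SVP in the gas phase.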